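Let us put the ketone on the board: `COC[C:5](=[O:9])[C@H:6](C)[Si:1](C)(C)C`. The carbonyl carbon C5 carries O9 and a methoxymethyl arm. Its neighbour C6 carries a methyl group, one hydrogen and the trimethylsilyl group, attached through Si1. C6 is drawn as a stereocentre in the ketone, and in either alkene that centre is gone. The three methyl groups on Si1 stay where they are, and so does the methoxy group at the end of the arm: no bond of theirs is touched in the drawn change.

Now the move itself. Si1 travels from C6 to O9. The Si1-O9 bond forms and the Si1-C6 bond breaks, while C5-O9 drops to a single bond and C6-C5 rises to a double bond. Both paths make and break exactly these bonds, and they part only at the new double bond. One path ends at the Z-alkene, `C/[CH:6]=[C:5](/COC)[O:9][Si:1](C)(C)C`, and the other at the E-alkene, `C/[CH:6]=[C:5](\COC)[O:9][Si:1](C)(C)C`. Reading the two drawings, the methyl on C6 lies cis to O9 in the Z-alkene and cis to the methoxymethyl arm in the E-alkene.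

From the structures alone, one would watch that methyl. The forecaster reasoned that on the E-alkene path the methyl and the methylene of the arm would lie close together in the forming alkene. It reasoned that on the Z-alkene path the methyl would face an oxygen, and that an oxygen would be thinner than a methylene bearing a methoxy group. The forecaster expected that the Z-alkene path would have the lower barrier, and that the flexible arm would rotate away enough to temper the gap.

What follows is electronic energy at ωB97M-V/def2-TZVP on geometries from B3LYP-D3(BJ)/def2-SVP in the gas phase wherever nothing else is named, with each barrier counted from the reactant at its lowest located minimum. The blind forecast that the Z-alkene path would have the lower barrier does not hold: the barrier in electronic energy above the reactant at its lowest located minimum at ωB97M-V/def2-TZVP//B3LYP-D3(BJ)/def2-SVP in the gas phase on the E-alkene path, 30.1 kcal/mol, is lower than that on the Z-alkene path, 34.3 kcal/mol. As for the margin, the blind forecast of 1.5 kcal/mol for the gap by which the Z-alkene path would lie below the other, both barriers taken in electronic energy above the reactant at its lowest located minimum at ωB97M-V/def2-TZVP//B3LYP-D3(BJ)/def2-SVP in the gas phase, came out 5.7 kcal/mol too large.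

Let us now walk each path to its saddle point, and fix our yardstick for the charges as we go: the bond orders are of Wiberg's kind, in the IAO basis and the charges are IAO charges, at B3LYP-D3(BJ)/def2-SVP. How far from its two partners does silicon stand at each saddle point? The optimised structure on the Z-alkene path has 2.02 Å for Si1-O9 and 2.33 Å for Si1-C6 at the Z-alkene transition state. Turning to the other path, we find 1.99 Å for Si1-O9 and 2.29 Å for Si1-C6 at the E-alkene transition state. Where along each path do these saddle points lie? The transition state is central in both paths.

Let us write the difference between the two barriers on the board. The barrier in electronic energy above the reactant at its lowest located minimum at ωB97M-V/def2-TZVP//B3LYP-D3(BJ)/def2-SVP in the gas phase of the E-alkene path lies 4.2 kcal/mol below that of the Z-alkene path. In the calculation, the E-alkene path is favoured over the Z-alkene path, of the paths computed.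

What separates the two saddle points? We take this one question at a time, beginning with the migrating silicon and the atoms it touches: the two paths are about the same in the Si1-O9 distance, the charge on Si1, the charge on C6 and the charge on O9, all at the transition state. Now we look at the bond being given up: Si1-C6 at the Z-alkene transition state, 2.33 Å, is longer than that bond at the E-alkene transition state, 2.29 Å.

How do the two alkenes compare with the ketone they come from? The reaction energy in electronic energy between the separate, relaxed molecules of the two sides at ωB97M-V/def2-TZVP//B3LYP-D3(BJ)/def2-SVP in the gas phase on the E-alkene path, -10.3 kcal/mol, is higher than that on the Z-alkene path, -12.6 kcal/mol.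

We close the board with the two barriers from the functional that supplied the geometries: the barrier in electronic energy above the reactant at its lowest located minimum at B3LYP-D3(BJ)/def2-SVP in the gas phase on the E-alkene path, 33.5 kcal/mol, is lower than that on the Z-alkene path, 38.4 kcal/mol.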